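Let us start with what we have on the board: `FC(F)(F)[C:6]([CH:5]=[C:2]=[O:7])=[O:3].Cl[C:8]#[CH:10]>>FC(F)(F)[c:6]1[cH:5][c:2](=[O:7])[cH:10][c:8](Cl)[o:3]1`. That is the chloro member. The methylthio member keeps the same ketene, `O=C=CC(=O)C(F)(F)F`, and takes `C#CSC` as its alkyne.

We read the ketene along its chain. C6 carries the trifluoromethyl group and the carbonyl oxygen O3, and it is joined through C5 to the ketene carbon C2, which holds O7. On the alkyne, C10 bears a hydrogen and C8 bears the group we vary: chlorine in one member, the methylthio group in the other. Two bonds must form, O3-C8 and C2-C10. The varied group therefore sits directly on an atom that gains a bond.

What should that one change do? The forecaster reasoned that the ketene would be strongly electron poor, and it reasoned that a more electron-rich alkyne would give a more stable transition structure. The forecaster pictured C10 attacking C2, with C8 left with positive character until O3 closed onto it. The forecaster thought that a lone pair from the group on C8 would stabilise that positive centre. Sulfur should donate a lone pair into carbon better than chlorine, and chlorine would withdraw strongly. The forecaster expected the methylthio member to have the lower barrier, and it guessed a figure for the gap.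

Now to the energies: the level is ωB97M-V/def2-TZVP//B3LYP-D3(BJ)/def2-SVP in the gas phase and the energies are given in electronic energy, unless something else is named; a barrier is counted from the separated molecules. The blind forecast that the methylthio member would have the lower barrier holds: the barrier in electronic energy above the separated molecules at ωB97M-V/def2-TZVP//B3LYP-D3(BJ)/def2-SVP in the gas phase for the methylthio member, 9.8 kcal/mol, is lower than that for the chloro member, 21.2 kcal/mol. For the gap itself, the blind forecast of 4.0 kcal/mol for the gap by which the methylthio member would lie below the other, both barriers taken in electronic energy above the separated molecules at ωB97M-V/def2-TZVP//B3LYP-D3(BJ)/def2-SVP in the gas phase, came out 7.4 kcal/mol too small. In the calculation, the barrier in electronic energy above the separated molecules at ωB97M-V/def2-TZVP//B3LYP-D3(BJ)/def2-SVP in the gas phase of the chloro member lies 11.4 kcal/mol above that of the methylthio member.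

Next we look at the two transition states, and we fix our terms: the bond orders are of Wiberg's kind, in the IAO basis and the charges are IAO charges, at B3LYP-D3(BJ)/def2-SVP. The group stands on C8. The bond to ask about now is O3-C8, and here the share of its change in bond order that O3-C8 has made at the transition state of the methylthio member, 1%, is smaller than that at the transition state of the chloro member, 11%. The other new bond is C2-C10, where the share of its change in bond order that C2-C10 has made at the transition state of the chloro member, 35%, is larger than that at the transition state of the methylthio member, 28%. Within the methylthio member, at the transition state of the methylthio member, C2-C10 is further along than O3-C8. Turning to the chloro member, at the transition state of the chloro member, O3-C8 is less advanced than C2-C10. As for the place on the path, the transition state is early in both members.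

Now the charges on the carbons that react. On C8, the carbon that carries the group, the charge on C8 at the transition state of the methylthio member, -0.12 e, is more negative than that at the transition state of the chloro member, 0.04 e. At the terminal alkyne carbon, the charge on C10 at the transition state of the methylthio member, -0.22 e, is more positive than that at the transition state of the chloro member, -0.26 e. On the ketene side, the charge on C2 at the transition state of the methylthio member, 0.43 e, and that at the transition state of the chloro member, 0.44 e, are about the same.

Then we go to the end of the step, the two products, where the reaction energy in electronic energy between the separate, relaxed molecules of the two sides at ωB97M-V/def2-TZVP//B3LYP-D3(BJ)/def2-SVP in the gas phase for the methylthio member, -57.1 kcal/mol, is higher than that for the chloro member, -61.4 kcal/mol.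

And the share of its change that O3-C8 has made at the transition state, how does it go with the barrier?

In this pair the lower barrier in electronic energy above the separated molecules at ωB97M-V/def2-TZVP//B3LYP-D3(BJ)/def2-SVP in the gas phase goes with the smaller share of its change in bond order that O3-C8 has made at the transition state.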